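Start with what sits on the reacting atoms. The diene `[CH2:4]=[CH:6]/[CH:1]=[CH:3]/Br` carries a bromine on C3, one of its two ends, while the other end, C4, is a plain methylene. The quinone `O=C1C=CC(=O)[C:2](F)=[CH:5]1` offers the double bond C2-C5, with a fluorine on C2, a hydrogen on C5, and a carbonyl group next to each of them. In the step, C4-C2 forms and C3-C5 forms. C4-C6 and C1-C3 drop to single bonds, C6-C1 rises to a double bond, and C2-C5 drops to a single bond. The product `O=C1C=CC(=O)[C@]2(F)CC=C[C@@H](Br)[C@H]12` has a new six-membered carbon ring joined to the old one along that bond. The calculation locates the saddle point as a ring of six reacting atoms in the exo arrangement.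

From the structures, the forecaster reasoned that the two carbonyl groups make the quinone double bond hungry for electrons. It reasoned that bromine should help the diene only a little. The forecaster judged that joining the methylene end to the fluorinated carbon pairs the two partners poorly. It also thought that the exo approach would give up some stabilisation, so the climb was expected to lie somewhat above that of a plain diene with a quinone. For the energy released, the forecaster argued that trading two pi bonds for two sigma bonds should pay well, but that the lost conjugation of the quinone and the packed new centres would take some of the gain away.

A word on bookkeeping before any number: energies are given in electronic energy at ωB97M-V/def2-TZVP//B3LYP-D3(BJ)/def2-SVP in the gas phase, unless something else is named, and a barrier is counted from the separated molecules. On that footing the saddle point stands at a barrier of 19.1 kcal/mol in electronic energy above the separated molecules at ωB97M-V/def2-TZVP//B3LYP-D3(BJ)/def2-SVP in the gas phase. On the height of the climb, the blind forecast of 19.5 kcal/mol for the barrier in electronic energy above the separated molecules at ωB97M-V/def2-TZVP//B3LYP-D3(BJ)/def2-SVP in the gas phase was 0.4 kcal/mol too high, which counts as a hit. For the product side the computed value is a reaction energy of -44.8 kcal/mol in electronic energy between the separate, relaxed molecules of the two sides at ωB97M-V/def2-TZVP//B3LYP-D3(BJ)/def2-SVP in the gas phase. The blind forecast of -29.0 kcal/mol for the reaction energy in electronic energy between the separate, relaxed molecules of the two sides at ωB97M-V/def2-TZVP//B3LYP-D3(BJ)/def2-SVP in the gas phase was 15.8 kcal/mol too high.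

The same saddle point can be quoted in other kinds of energy. To begin with, going from electronic energy to electronic energy with zero-point energy at B3LYP-D3(BJ)/def2-SVP in the gas phase raises the barrier, counted from the separated molecules, by 1.4 kcal/mol. As for the enthalpy, going from electronic energy to enthalpy at B3LYP-D3(BJ)/def2-SVP in the gas phase moves the barrier, counted from the separated molecules, by 0.6 kcal/mol, which counts as about the same. The free energy of activation is the free-energy difference between the saddle point and the starting molecules, with thermal and entropy terms counted in at a stated temperature and standard state. For this step it comes out as a barrier of 34.3 kcal/mol in free energy (harmonic, 1 atm) above the separated molecules at ωB97M-V/def2-TZVP//B3LYP-D3(BJ)/def2-SVP in the gas phase. With the soft vibrations handled differently, the result is a barrier of 34.9 kcal/mol in free energy (low modes after Grimme, 1 atm) above the separated molecules at ωB97M-V/def2-TZVP//B3LYP-D3(BJ)/def2-SVP in the gas phase. Changing the standard state gives a barrier of 32.4 kcal/mol in free energy (harmonic, 1 M) above the separated molecules at ωB97M-V/def2-TZVP//B3LYP-D3(BJ)/def2-SVP in the gas phase.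

Last comes the choice of method on fixed geometries: with the saddle point and the minima on both sides kept as optimised at B3LYP-D3(BJ)/def2-SVP, the barrier in electronic energy above the separated molecules in the gas phase comes to 12.6 kcal/mol at B3LYP-D3(BJ)/def2-SVP, 15.5 kcal/mol at M06-2X/6-31G(d), 10.7 kcal/mol at PBE0-D3(BJ)/def2-SVP, 17.3 kcal/mol at ωB97X-D/def2-SVP and 19.1 kcal/mol at ωB97M-V/def2-TZVP.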